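The forecaster had the two drawn molecules, the drawn product, and the list of bonds that change. It had no energy, no length and no bond order from any calculation.

What do the structures say by themselves? Partner A is `[NH:5]=O`, which bears N5 and H5, and partner B is `[O:1]=[CH:3]CO`, which bears O1 and C3. In the product `O=[N:5][O:1][CH2:3]CO` the hydrogen H5 stands on carbon and the former carbonyl oxygen is joined to nitrogen. C3-H5 forms, O1-N5 forms, N5-H5 breaks, and C3-O1 drops to a single bond. The reacting atoms O1, C3, H5 and N5 form a ring of four atoms at the transition state.

How high would the barrier be? The forecaster reasoned that a ring of four reacting atoms aligns its orbitals poorly. It thought that this would make the climb costly, although the bond from nitrogen to hydrogen was thought to be weak and the step was expected to release energy. The forecaster judged that the hydroxymethyl group on C3 would change the result by nothing that counts.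

Where would the hydrogen stand? The forecaster pictured H5 roughly midway between N5 and C3. It reasoned that the energy release should leave the hydrogen somewhat nearer to nitrogen than to carbon. The look of the transition state was expected to be central.

Now the geometry of the saddle point. The hydrogen starts with N5-H5 at 1.06 Å at the reactant end of the path, and the optimised structure has N5-H5 at 1.44 Å at the transition state. On this breaking bond, the forecast of 1.30 Å for N5-H5 is 0.14 Å shorter than the calculated value and counts as a hit.

The other side of the hydrogen comes next. The calculation places C3-H5 at 1.35 Å, on the way to C3-H5 at 1.10 Å at the product end of the path. The blind forecast of 1.45 Å for C3-H5 at the transition state is 0.10 Å longer than the calculated value and counts as a hit. The guess that the hydrogen would stand nearer to nitrogen does not hold, however: at the saddle point it is nearer to carbon.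

The remaining new bond joins oxygen and nitrogen. The saddle point shows O1-N5 at 2.10 Å, and the path ends with O1-N5 at 1.42 Å at the product end of the path. The motion across the saddle point has a single imaginary frequency of 1011i cm-1; of the stretching of the three forming and breaking bonds in the imaginary mode, N5-H5 makes up 51%, and of the stretching of the three forming and breaking bonds in the imaginary mode, C3-H5 makes up 49%.

How far have the bonds come? A word on the measures: the charges are IAO charges and the bond orders are of Wiberg's kind, in the IAO basis, at B3LYP-D3(BJ)/def2-SVP. For the hydrogen, N5-H5 has covered 52% of the way to its product bond order at the transition state, and C3-H5 has covered 48% of the way to its product bond order. For the heavy atoms, O1-N5 has covered 31% of the way to its product bond order. Over the whole set, the three forming and breaking bonds have made 44% of their change in bond order on average. As to the position of the saddle point on the path, the blind forecast that the transition state would be central holds: the transition state is central.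

What does the climb cost? The convention is this: energies are given in electronic energy at ωB97M-V/def2-TZVP//B3LYP-D3(BJ)/def2-SVP in the gas phase, unless something else is named, and a barrier is counted from the complex of the two partners. The two ends of the path are separated by a -7.9 kcal/mol reaction energy in electronic energy between the minima at the two ends of the path at ωB97M-V/def2-TZVP//B3LYP-D3(BJ)/def2-SVP in the gas phase. Bending the two molecules takes 18.8 kcal/mol of electronic energy to distort partner A into its transition-state shape at B3LYP-D3(BJ)/def2-SVP in the gas phase and 14.1 kcal/mol of electronic energy to distort partner B into its transition-state shape at B3LYP-D3(BJ)/def2-SVP in the gas phase. Against this stands an electronic interaction energy of -10.3 kcal/mol between the two distorted partners at the transition state at B3LYP-D3(BJ)/def2-SVP in the gas phase. The height itself comes out as a barrier of 37.6 kcal/mol in electronic energy above the complex of the two partners at ωB97M-V/def2-TZVP//B3LYP-D3(BJ)/def2-SVP in the gas phase. Set against that height, the blind forecast of 33.0 kcal/mol for the barrier in electronic energy above the complex of the two partners at ωB97M-V/def2-TZVP//B3LYP-D3(BJ)/def2-SVP in the gas phase lies 4.6 kcal/mol under the calculated value.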